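What can be read off the drawing, before any calculation is trusted? In `C[C:8](=O)[O:4]/[C:2](C)=[CH:6]\[C:5](=[O:3])C(F)F` an acetyl group stands on O4, with C8 as its carbonyl carbon. O4 is bonded to C2, which also bears a methyl group and is double-bonded to C6. C6 carries a hydrogen and is joined to C5, and C5 bears a difluoromethyl group and the carbonyl oxygen O3. In `C[C:2](=[O:4])/[CH:6]=[C:5](\[O:3][C:8](C)=O)C(F)F` the acetyl group stands on O3, so it has moved from one oxygen to the other. O3-C8 forms and O4-C8 breaks. In the same step C5-C6 rises to a double bond, C2-O4 rises to a double bond, O3-C5 drops to a single bond and C6-C2 drops to a single bond.

How high is the saddle point of this shift? A sceptic asks something else first: what has to be known before such a figure means anything? Which energy is meant, counted from where, by which method, and in which surroundings? Does one figure stand for all the choices, or does each choice bring its own? Energies are given in electronic energy at ωB97M-V/def2-TZVP//B3LYP-D3(BJ)/def2-SVP in the gas phase, unless something else is named, and a barrier is counted from the reactant at its lowest located minimum. On that convention the acetyl shift has a barrier in electronic energy above the reactant at its lowest located minimum at ωB97M-V/def2-TZVP//B3LYP-D3(BJ)/def2-SVP in the gas phase that comes to 15.5 kcal/mol.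

Does that figure survive a change of method on unchanged structures? On the geometries optimised at B3LYP-D3(BJ)/def2-SVP, the saddle point's and those of the minima on both sides, the barrier in electronic energy above the reactant at its lowest located minimum in the gas phase comes to 13.1 kcal/mol at B3LYP-D3(BJ)/def2-SVP, 13.3 kcal/mol at B3LYP-D3(BJ)/def2-TZVP, 17.2 kcal/mol at M06-2X/6-311+G(d,p), 16.2 kcal/mol at ωB97X-D/def2-TZVP and 15.5 kcal/mol at ωB97M-V/def2-TZVP.

How far does each of these stand from the method that produced the geometries? One comparison keeps the functional and changes the basis set: in electronic energy in the gas phase, the change from B3LYP-D3(BJ)/def2-SVP to B3LYP-D3(BJ)/def2-TZVP//B3LYP-D3(BJ)/def2-SVP moves the barrier, counted from the reactant at its lowest located minimum, by 0.1 kcal/mol, which counts as about the same. Changing functional and basis set is the next case: in electronic energy in the gas phase, the change from B3LYP-D3(BJ)/def2-SVP to M06-2X/6-311+G(d,p)//B3LYP-D3(BJ)/def2-SVP raises the barrier, counted from the reactant at its lowest located minimum, by 4.1 kcal/mol. With yet another functional, in electronic energy in the gas phase, the change from B3LYP-D3(BJ)/def2-SVP to ωB97X-D/def2-TZVP//B3LYP-D3(BJ)/def2-SVP raises the barrier, counted from the reactant at its lowest located minimum, by 3.1 kcal/mol.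

One question remains: what happens to the barrier once the isolated molecule is given surroundings? Each of two solvents was treated with two continuum models. For the first solvent, going from the gas phase to a conductor-like polarizable continuum model of acetonitrile at B3LYP-D3(BJ)/def2-SVP, in electronic energy, moves the barrier, counted from the reactant at its lowest located minimum, by 0.4 kcal/mol, which counts as about the same, and going from the gas phase to the SMD (solvation model based on density) continuum model of acetonitrile at B3LYP-D3(BJ)/def2-SVP, in electronic energy, moves the barrier, counted from the reactant at its lowest located minimum, by 0.1 kcal/mol, which counts as about the same. For the second solvent, going from the gas phase to a conductor-like polarizable continuum model of toluene at B3LYP-D3(BJ)/def2-SVP, in electronic energy, moves the barrier, counted from the reactant at its lowest located minimum, by 0.2 kcal/mol, which counts as about the same, and going from the gas phase to the SMD (solvation model based on density) continuum model of toluene at B3LYP-D3(BJ)/def2-SVP, in electronic energy, moves the barrier, counted from the reactant at its lowest located minimum, by 0.2 kcal/mol, which counts as about the same.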